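`[BH3-:1][NH3+:7].COC[C:8](c1ccc(F)cc1)=[O:5]>>[BH2:1][NH2:7].COC[C@@H:8](c1ccc(F)cc1)[OH:5]`

`[BH3-:1][NH3+:7].COC[C:8](C1CCC1)=[O:5]>>[BH2:1][NH2:7].COC[C@H:8](C1CCC1)[OH:5]`

The pair shown is made of two reactions of a single class: from left to right as drawn, a transfer of two hydrogens from an amine borane to a carbonyl group each time.

The single change between the two structures is the group on C8: a 4-fluorophenyl group in the 4-fluorophenyl member, a cyclobutyl group in the cyclobutyl member. The left-hand side of each reaction holds two molecules. One is the amine borane, in which B1 carries a negative and N7 a positive formal charge. The other is a ketone, in which C8 is double-bonded to O5 and also bears a methoxymethyl group and the changed group. The right-hand side also holds two molecules. One is a neutral molecule of B1 and N7 with two hydrogens on each atom. The other is a secondary alcohol. Two bonds are new on the right-hand side, H1-C8 and H7-O5. Two bonds are gone, B1-H1 and H7-N7. C8-O5 drops to a single bond. On both sides the changed group is bonded directly to C8, an atom whose bonds change. In the 4-fluorophenyl member that bond leads to a six-membered ring, with the fluorine further off on the ring carbon opposite. In the cyclobutyl member it leads to a four-membered ring.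

The same structures, those optimised at B3LYP-D3(BJ)/def2-SVP, are used at both levels; two reaction energies within 1.0 kcal/mol of each other are too close to call; otherwise the more negative one is named as the lower; both reaction energies are defined alike: the difference between the separate, relaxed molecules of the two sides, with the left-hand side subtracted; gas phase and electronic energy are common to the four reaction energies.

For the reaction energy at B3LYP/def2-SVP the calculation returns -18.0 kcal/mol for the 4-fluorophenyl member and -20.6 kcal/mol for the cyclobutyl member: a difference of 2.6 kcal/mol, and the cyclobutyl member lies lower.

The 4-fluorophenyl member has a reaction energy of -17.6 kcal/mol at B3LYP-D3(BJ)/def2-SVP, the cyclobutyl member one of -21.3 kcal/mol: a difference of 3.7 kcal/mol, and the cyclobutyl member lies lower.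

The cyclobutyl member's reaction energy less the 4-fluorophenyl member's equals the energy of an exchange on paper, in which the cyclobutyl member's reaction runs forwards and the 4-fluorophenyl member's backwards.

On going from B3LYP/def2-SVP to B3LYP-D3(BJ)/def2-SVP the reaction energy of the 4-fluorophenyl member shifts by +0.4 kcal/mol, the one of the cyclobutyl member by -0.7 kcal/mol; with its sign, the difference is -2.6 kcal/mol before and -3.7 kcal/mol after the change, 1.1 kcal/mol apart.

From 249 reactions of this class 271 pairs were formed and counted: a pair's difference changes by a median of 0.3 kcal/mol, against 0.5 kcal/mol for a reaction energy alone, both as sizes; in eight pairs out of ten the change is 0.6 kcal/mol or less; a lower member is named at B3LYP/def2-SVP in 202 pairs; at B3LYP-D3(BJ)/def2-SVP that member stays lower in 187, gives way in none, and the call is too close in 15; that count includes this pair.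

On a further pair from this class, estimate the difference at B3LYP-D3(BJ)/def2-SVP by the one at B3LYP/def2-SVP; eight times out of ten the two lie within 0.6 kcal/mol; of the 202 ranked pairs the ranking survives in 187; single reaction energies are shifted more, but less than twice as much: 0.5 kcal/mol against 0.3 kcal/mol in the median; what is measured is the change of level, not the error of either level.

Carried over unchanged, this pair's difference would be off by 1.1 kcal/mol, outside the 0.6 kcal/mol allowed; and the cyclobutyl member keeps the lower reaction energy from B3LYP/def2-SVP to B3LYP-D3(BJ)/def2-SVP.

How often such an estimate holds was counted on some computed cases of the class; for further cases it may hold less often.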